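`CC(C)(C)[C@@H:4]([CH:3]=[CH2:7])[O:6][C:9]#[N:5]`

Two bonds define this step: N5-C7 forms and O6-C4 breaks. In the reactant `CC(C)(C)[C@@H:4]([CH:3]=[CH2:7])[O:6][C:9]#[N:5]`, the oxygen O6 of the cyanate group is bound to C4, the carbon that also bears the tert-butyl group and the vinyl unit made up of C3 and C7. The nitrogen N5 stands at the outer end of the cyanate group, joined to C9 by a triple bond. In the product `CC(C)(C)/[CH:4]=[CH:3]\[CH2:7][N:5]=[C:9]=[O:6]`, N5 is attached to the former vinyl terminus C7, and the heteroatom chain is drawn as an isocyanate group. The remaining changes can be read from the drawings. C4-C3 rises to a double bond, while C3-C7 drops to a single bond. C9-O6 rises to a double bond, and N5-C9 is drawn as a double bond on the product side. At the saddle point the reacting atoms form a ring of six atoms, namely C4, C3, C7, N5, C9 and O6.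

The saddle point and the minima on both sides were optimised at B3LYP-D3(BJ)/def2-SVP in the gas phase, and every other level discussed below is a single-point evaluation on those structures. What remains open is a question of numbers. How high is the barrier at the geometry's own level, what does each of the other levels give for it, and how far does each value stand from the first? On conventions, what follows is electronic energy at B3LYP-D3(BJ)/def2-SVP in the gas phase wherever nothing else is named, with each barrier counted from the reactant at its lowest located minimum.

For the climb to the saddle point, the barrier in electronic energy above the reactant at its lowest located minimum in the gas phase, always with the saddle point and the minima on both sides as optimised at B3LYP-D3(BJ)/def2-SVP, comes to 17.6 kcal/mol at B3LYP-D3(BJ)/def2-SVP, 18.8 kcal/mol at B3LYP/6-31G(d), 16.2 kcal/mol at B3LYP-D3(BJ)/6-31G(d), 24.9 kcal/mol at M06-2X/def2-TZVP, 22.8 kcal/mol at ωB97M-V/def2-TZVP and 22.2 kcal/mol at ωB97X-D/def2-TZVP.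

The reaction energies form a separate matter. At the geometry's own level the calculation yields a reaction energy in electronic energy between the separate, relaxed molecules of the two sides at B3LYP-D3(BJ)/def2-SVP in the gas phase that comes to -25.5 kcal/mol. The first single point returns a reaction energy in electronic energy between the separate, relaxed molecules of the two sides at B3LYP/6-31G(d)//B3LYP-D3(BJ)/def2-SVP in the gas phase that comes to -22.5 kcal/mol. With the dispersion-corrected variant comes a reaction energy in electronic energy between the separate, relaxed molecules of the two sides at B3LYP-D3(BJ)/6-31G(d)//B3LYP-D3(BJ)/def2-SVP in the gas phase that comes to -22.9 kcal/mol. Next stands a reaction energy in electronic energy between the separate, relaxed molecules of the two sides at M06-2X/def2-TZVP//B3LYP-D3(BJ)/def2-SVP in the gas phase that comes to -19.6 kcal/mol. The two remaining levels provide a reaction energy in electronic energy between the separate, relaxed molecules of the two sides at ωB97M-V/def2-TZVP//B3LYP-D3(BJ)/def2-SVP in the gas phase that comes to -20.3 kcal/mol and a reaction energy in electronic energy between the separate, relaxed molecules of the two sides at ωB97X-D/def2-TZVP//B3LYP-D3(BJ)/def2-SVP in the gas phase that comes to -24.1 kcal/mol.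

The shifts against the geometry's own level are taken in the same order. In electronic energy in the gas phase, the change from B3LYP-D3(BJ)/def2-SVP to B3LYP/6-31G(d)//B3LYP-D3(BJ)/def2-SVP raises the barrier, counted from the reactant at its lowest located minimum, by 1.3 kcal/mol. In electronic energy in the gas phase, the change from B3LYP-D3(BJ)/def2-SVP to B3LYP-D3(BJ)/6-31G(d)//B3LYP-D3(BJ)/def2-SVP lowers the barrier, counted from the reactant at its lowest located minimum, by 1.4 kcal/mol. In electronic energy in the gas phase, the change from B3LYP-D3(BJ)/def2-SVP to M06-2X/def2-TZVP//B3LYP-D3(BJ)/def2-SVP raises the barrier, counted from the reactant at its lowest located minimum, by 7.4 kcal/mol. In electronic energy in the gas phase, the change from B3LYP-D3(BJ)/def2-SVP to ωB97M-V/def2-TZVP//B3LYP-D3(BJ)/def2-SVP raises the barrier, counted from the reactant at its lowest located minimum, by 5.2 kcal/mol. In electronic energy in the gas phase, the change from B3LYP-D3(BJ)/def2-SVP to ωB97X-D/def2-TZVP//B3LYP-D3(BJ)/def2-SVP raises the barrier, counted from the reactant at its lowest located minimum, by 4.7 kcal/mol.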